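In the nitrile oxide `Cl[C:4]#[N+:5][O-:1]`, a chlorine atom sits on C4, one end of the C4-N5 triple bond; N5 carries a formal positive charge, and O1, attached to it, carries a formal negative charge. In the nitrile `CC(C)N(C)[C:6]#[N:9]`, C6 of the C6-N9 triple bond is bonded to an amino nitrogen that bears one methyl group and one isopropyl group, while N9 is terminal and carries no substituent. The product side shows a single molecule, `CC(C)N(C)[c:6]1[o:1][n:5][c:4](Cl)[n:9]1`. The step drawn here, read from left to right, is a 1,3-dipolar cycloaddition of a nitrile oxide to a nitrile. Two bonds form. C4-N9 forms between the chlorine-bearing carbon of the nitrile oxide and the terminal nitrogen of the nitrile. O1-C6 forms between the oxygen of the nitrile oxide and the carbon of the nitrile that bears the amino group. No atom is lost from either molecule, and what goes is one bond of each triple bond: C4-N5 drops to a double bond, and N9-C6 drops to a double bond. The formal charges on N5 and O1 are gone from the product. The new ring has five atoms: C4 stands between N5 and N9, C6 stands between N9 and O1, and O1 is bonded to N5. The geometries come from B3LYP-D3(BJ)/def2-SVP and stay the same at both levels; the comparison is of electronic energies in the gas phase; each reaction energy is taken between the separate, relaxed molecules of the two sides. At B3LYP-D3(BJ)/def2-SVP this step's reaction energy is -72.9 kcal/mol; at ωB97M-V/def2-TZVP it is -77.9 kcal/mol: the reaction energy shifts by -5.0 kcal/mol. Among the 66 steps counted for this class, shifts run from -5.3 kcal/mol to -3.6 kcal/mol in eight cases of ten, with a median of -4.7 kcal/mol; this step is among those counted and lies inside that span. For a further step in this class, take 4.7 kcal/mol off its reaction energy at B3LYP-D3(BJ)/def2-SVP to estimate the one at ωB97M-V/def2-TZVP, with a margin of 1.1 kcal/mol, as far as that span reaches from the median; that margin is on the change of level alone. Worked on this step, -72.9 kcal/mol less 4.7 kcal/mol makes -77.6 kcal/mol; the calculation at ωB97M-V/def2-TZVP has -77.9 kcal/mol, 0.3 kcal/mol away, inside the margin.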